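`Br[C:8]([CH:7]=[CH2:9])=[CH2:5].O=C1C=CC(=O)[CH:1]=[C:2]1F`

Student: How high is the barrier when these two molecules close a ring, and what does the transition state look like?

Tutor: Let me begin with what a forecaster thought on seeing only the drawn structures, and then go through the calculation item by item. The forecaster reasoned that a double bond flanked by two carbonyl groups should be hungry for electrons. It expected the occupied pi system of the four-carbon partner to donate into the empty pi system of the other. The forecaster argued that the bromine should push electron density toward C5, and that the fluorine should leave C1 as the carbon more in want of electrons, but was probably mistaken about the fluorine, which tends to leave its own carbon, C2, the poorer in electrons. It also thought that C2 would become a quaternary centre carrying fluorine. The forecaster concluded that C9-C1 should be the closer contact at the saddle point and that C5-C2 should be the more distant one. The forecaster assumed that the ring closure would release much free energy, and it inferred that the saddle point should come early, with both new contacts still long. For the barrier, the forecaster reasoned that the electron-hungry double bond should keep the electronic cost small, and that bringing two molecules together should add an entropic share on top.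

Now the structures themselves. To fix the names, partner A is `[CH2:9]=[CH:7][C:8](=[CH2:5])Br`, which bears C5, C7, C8 and C9, and partner B is `O=C1C=CC(=O)[C:2](F)=[CH:1]1`, which bears C1 and C2. In the drawn product C9-C1 forms and C5-C2 forms, so a new six-membered carbon ring is fused to the ring of the quinone. C7-C8 rises to a double bond, and bromine stays on C8. C9-C7 drops to a single bond, C8-C5 drops to a single bond, and C1-C2 drops to a single bond. The reacting atoms form a ring of six atoms at the transition state, and the approach studied is the endo one.

What are the distances at that point? The optimised saddle point has a C9-C1 distance of 2.17 Å at the transition state. On this contact, the forecast of 2.15 Å for C9-C1 is 0.02 Å shorter than the calculated value and counts as a hit. The other new contact is the one at the fluorine-bearing carbon, and the same structure shows a C5-C2 distance of 2.29 Å. The forecast of 2.55 Å for C5-C2 is 0.26 Å longer than the calculated value.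

How far have the bonds come? A word on conventions is needed here: bond orders are Wiberg bond orders in the IAO basis and charges are IAO charges, at B3LYP-D3(BJ)/def2-SVP. By that measure, C9-C1 has covered 38% of the way to its product bond order at the transition state, and C5-C2 has covered 31% of the way to its product bond order. Within the carbon chain of partner A the calculation finds a C7-C8 bond order of 1.36, next to a C9-C7 bond order of 1.46 and a C8-C5 bond order of 1.49. As for where the saddle point lies along the path, the blind forecast that the transition state would be early holds: the saddle point is early.

Electrons also move between the two molecules: partner A has given up 0.14 e of charge at the transition state.

That leaves your first question, the height. For the energies, what follows is free energy (harmonic, 1 atm) at ωB97M-V/def2-TZVP on geometries from B3LYP-D3(BJ)/def2-SVP in the gas phase wherever nothing else is named, with each barrier counted from the separated molecules. The ring closure comes with a reaction energy of -28.1 kcal/mol in free energy (harmonic, 1 atm) between the separate, relaxed molecules of the two sides at ωB97M-V/def2-TZVP//B3LYP-D3(BJ)/def2-SVP in the gas phase. The climb to the saddle point comes out as a barrier of 30.6 kcal/mol in free energy (harmonic, 1 atm) above the separated molecules at ωB97M-V/def2-TZVP//B3LYP-D3(BJ)/def2-SVP in the gas phase. Against that number, the blind forecast of 23.0 kcal/mol for the barrier in free energy (harmonic, 1 atm) above the separated molecules at ωB97M-V/def2-TZVP//B3LYP-D3(BJ)/def2-SVP in the gas phase lies 7.6 kcal/mol under the calculated value.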